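Look at the two structures with me, and begin where the forecaster began. The forecaster thought of a three-atom nitrogen unit adding across a carbon-carbon double bond. You can read the bookkeeping off the drawing yourself. Partner A is `C[Si](C)(C)[N:2]=[N+:4]=[N-:8]`, which bears N2, N4 and N8, and partner B is `C/[CH:9]=[CH:6]/C`, which bears C6 and C9. N2-C9 forms and N8-C6 forms, so a ring of five atoms closes in the product `C[C@@H:9]1[C@@H:6](C)[N:8]=[N:4][N:2]1[Si](C)(C)C`. N2 carries the trimethylsilyl group, and both C6 and C9 carry a methyl group.

How high did the forecaster put the barrier? The forecaster reasoned that an alkene with only methyl groups on its carbons would be neither a strong donor nor a strong acceptor. It reasoned that the orbital match with the other molecule would therefore be mediocre, and that the barrier should stand on the high side for additions of this family. The two methyl groups were expected to hamper the approach further.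

What about the two new bonds? The forecaster argued that the large silyl group next to N2 would meet the methyl group on C9. It expected N2-C9 to be the longer contact at the saddle point, while the unsubstituted end N8 should come closer to C6. The forecaster thought that the silyl group would also push electron density toward the nitrogen chain, and that this should add to the same unevenness.

And where along the path? The forecaster pictured both contacts as still long and the pi bonds as only partly disrupted. It concluded that the transition state would be central.

Now turn to the computed saddle point, geometry first. The reacting atoms form a ring of five atoms there, and the optimised structure has an N2-C9 distance of 2.14 Å at the transition state. On that contact, the forecast of 2.32 Å for N2-C9 came out 0.18 Å too long. What of the other end of the ring? There the calculation finds an N8-C6 distance of 2.11 Å. The forecast of 2.14 Å for N8-C6 came out 0.03 Å too long, which counts as a hit. For a scale, keep in mind where these contacts end up: the closed ring shows an N2-C9 distance of 1.47 Å at the product end of the path and an N8-C6 distance of 1.49 Å.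

How far has the bonding come at that point? You need a convention before you read such numbers: charges are IAO charges and bond orders are Wiberg bond orders in the IAO basis, at B3LYP-D3(BJ)/def2-SVP. With that settled, N2-C9 stands at 35% of its change in bond order at the transition state, and N8-C6 stands at 39% of its change in bond order. The mean is the figure to carry with you: on average the two forming bonds stand at 37% of their change in bond order. As to the place of the saddle point on the path, the blind forecast that the transition state would be central does not hold: this is an early transition state.

What does it cost to reach this geometry? Here too a convention comes before any number: energies are given in electronic energy at ωB97M-V/def2-TZVP//B3LYP-D3(BJ)/def2-SVP in the gas phase, unless something else is named, and a barrier is counted from the separated molecules. You can split the climb into what each molecule pays to bend and what the two get back from each other: the 25.6 kcal/mol of electronic energy to distort partner A, the 9.3 kcal/mol of electronic energy to distort partner B and the electronic interaction energy of -17.1 kcal/mol between them add up to the barrier of 17.8 kcal/mol in electronic energy above the separated molecules at B3LYP-D3(BJ)/def2-SVP in the gas phase. That split belongs to the level of the geometry. For the reaction as a whole the calculation returns a -25.4 kcal/mol reaction energy in electronic energy between the separate, relaxed molecules of the two sides at ωB97M-V/def2-TZVP//B3LYP-D3(BJ)/def2-SVP in the gas phase. The climb itself comes out as a barrier of 23.7 kcal/mol in electronic energy above the separated molecules at ωB97M-V/def2-TZVP//B3LYP-D3(BJ)/def2-SVP in the gas phase. Set against that number, the blind forecast of 24.0 kcal/mol for the barrier in electronic energy above the separated molecules at ωB97M-V/def2-TZVP//B3LYP-D3(BJ)/def2-SVP in the gas phase came out 0.3 kcal/mol too high, which counts as a hit.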